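`COC(=O)[C:8]1=[C:3](c2ncco2)[C@H:4]2CC[C@@H:6]1[C:2]2=[O:7]`

C4-C2 and C6-C2 are the two bonds that have to break in `COC(=O)[C:8]1=[C:3](c2ncco2)[C@H:4]2CC[C@@H:6]1[C:2]2=[O:7]>>COC(=O)[C:8]1=[CH:6]CC[CH:4]=[C:3]1c1ncco1.[C-:2]#[O+:7]`, and the drawing shows none that forms. C2 is the ketone carbon, a one-atom bridge between C4 and C6, and it leaves with O7. C2-O7 is drawn double in the ketone and triple in carbon monoxide. Around the ring that stays, C4-C3 rises to a double bond, C8-C6 rises to a double bond, and C3-C8 drops to a single bond. C8 carries the ester group and C3 the oxazole ring. As drawn, from left to right, this step is a cheletropic loss of carbon monoxide from a cyclic ketone to a diene.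

Anyone planning this step wants one figure for the climb, but the same saddle point can be quoted in several ways. How high is it? What does the figure become as each kind of energy comes in, and from which point is it counted?

What follows is electronic energy at ωB97M-V/def2-TZVP on geometries from B3LYP-D3(BJ)/def2-SVP in the gas phase, with each barrier counted from the reactant at its lowest located minimum, wherever nothing else is named. On that basis the calculation finds a 36.4 kcal/mol barrier in electronic energy above the reactant at its lowest located minimum at ωB97M-V/def2-TZVP//B3LYP-D3(BJ)/def2-SVP in the gas phase. With vibrations brought in, the first correction is zero-point energy, which leaves a 33.8 kcal/mol barrier in electronic energy with zero-point energy above the reactant at its lowest located minimum at ωB97M-V/def2-TZVP//B3LYP-D3(BJ)/def2-SVP in the gas phase. Going on to enthalpy, the climb comes out as a 34.2 kcal/mol barrier in enthalpy above the reactant at its lowest located minimum at ωB97M-V/def2-TZVP//B3LYP-D3(BJ)/def2-SVP in the gas phase. Free energy then brings a 33.5 kcal/mol barrier in free energy (harmonic, 1 atm) above the reactant at its lowest located minimum at ωB97M-V/def2-TZVP//B3LYP-D3(BJ)/def2-SVP in the gas phase.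

Soft vibrations get a separate treatment in the next figure. The treatment of low modes after Grimme gives each vibration an entropy between that of a harmonic oscillator and that of a free rotor, closer to the rotor the softer the vibration, while zero-point energy and enthalpy stay harmonic. With that treatment the calculation has a 33.5 kcal/mol barrier in free energy (low modes after Grimme, 1 atm) above the reactant at its lowest located minimum at ωB97M-V/def2-TZVP//B3LYP-D3(BJ)/def2-SVP in the gas phase.

The standard state is the last thing to change. Moved to the other standard state, the harmonic treatment comes to a 33.5 kcal/mol barrier in free energy (harmonic, 1 M) above the reactant at its lowest located minimum at ωB97M-V/def2-TZVP//B3LYP-D3(BJ)/def2-SVP in the gas phase. The low-mode treatment at that standard state gives a 33.5 kcal/mol barrier in free energy (low modes after Grimme, 1 M) above the reactant at its lowest located minimum at ωB97M-V/def2-TZVP//B3LYP-D3(BJ)/def2-SVP in the gas phase.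

And the starting point of the count? This step has one reactant, and the end of the path offers a minimum of its own. Counting from that minimum brings a 36.3 kcal/mol barrier in electronic energy above the minimum at the reactant end of the path at ωB97M-V/def2-TZVP//B3LYP-D3(BJ)/def2-SVP in the gas phase.

Where does the step lead? The step ends with a 4.0 kcal/mol reaction energy in electronic energy between the minima at the two ends of the path at ωB97M-V/def2-TZVP//B3LYP-D3(BJ)/def2-SVP in the gas phase. The calculation also gives a 7.5 kcal/mol reaction energy in electronic energy between the minima at the two ends of the path at B3LYP-D3(BJ)/def2-SVP in the gas phase.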